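How high is the barrier for the motion we are about to trace? We put the molecule on the board and read it atom by atom.

`[C:7](=[O:3])([N:9]1[CH2:5][C@@H:10]([N:12]([C:2]([C@](C(F)(F)F)(O)C)=[O:4])[CH2:11][C@H:1]1[CH3:8])[CH3:6])c1ccc(cc1)C(=O)c1ccccc1`

We begin at the ring, which runs C1-C11-N12-C10-C5-N9 and closes through the bond from N9 back to C1. Both ring nitrogens are acylated. N12 carries the carbonyl carbon C2, with O4, and beyond it a carbon holding a methyl, a hydroxyl and a trifluoromethyl group. N9 carries the carbonyl carbon C7, with O3, and beyond it a benzene ring that leads on through a ketone to a phenyl group. C1 and C10 each bear a methyl group, C8 and C6 in turn, and C11 and C5 are plain methylene carbons.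

The step is a piperazine ring leaving its chair. The ring atoms do the folding, and the acyl arms ride along on N9 and N12. The origin of the energies and geometries is a neural network potential named OrbMol v2.

The drawing leaves several things open. Which way do the methyl groups point at the start? The chair is the one in which C8 on C1 is axial and C6 on C10 is axial. The path starts from this chair, which need not be the lower one. Where does the fold stop? The two minima are a chair and a twist-boat. How far do the amide groups turn at the top of the climb? At the saddle point the tilt about N12-C2, counted from flat, comes to about 5°. The twist about N9-C7 (zero when flat) measures about 5° in the transition state.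

The potential imitates ωB97M-V with def2-TZVPD. With the shapes on the board, we turn to the energies.

Gas-phase electronic energy is meant, measured from the starting minimum. We read off an 8.7 kcal/mol barrier. One starting conformer underlies the barrier. The end lies 5.8 kcal/mol above the start, which leaves 2.9 kcal/mol for the reverse step. This is the first leg of a ring inversion; the way on to the other chair was not computed.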